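A: The bonds first, on this step: `[Au+:1]<-1(<-[P:2](C(C)C)(C(C)C)C(C)C)<-[C:3](c2cn(CC#CCO)c(=O)nc2[NH2:4])#[C:5]1C>>[Au:1]([C:3]1=[C:5]([NH2+:4]c2nc(n(cc12)CC#CCO)=O)C)<-[P:2](C(C)C)(C(C)C)C(C)C`. In the drawing C5-N4 forms while Au1-C5 breaks. The structures and energies were computed with a neural network potential, OrbMol v2.

B: What do the marks around the metal tell?

A: An arrow in the drawing shows a ligand atom that lends electrons to the metal, and neighbouring carbons with arrows are held side-on as one unit. Here C3 and C5 are those carbons, the two ends of a triple bond.

B: And the other partner on the metal?

A: In the starting complex Au1 carries triisopropylphosphine.

B: What does the organic part carry?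

A: C3 sits on a six-membered ring with a carbonyl group, and C5 carries a methyl group. N4 is an amino nitrogen on the ring carbon beside the one bearing C3. A ring nitrogen carries a chain with a second triple bond, and that chain ends in a hydroxyl group. What happens here is the attack of an ortho heteroatom on an aryl alkyne bound to gold. The new bond closes a five-membered ring on the six-membered one.

B: What charge sits on the whole?

A: The complex is a cation with one charge, treated without a counterion.

B: How does the new bond develop?

A: C5-N4 goes from 2.22 Å in the transition state to 1.53 Å in the product form.

B: And the hold of gold on C5?

A: Au1-C5 stands at 2.82 Å at the saddle, against 2.27 Å in the reactant form and 3.10 Å in the product form.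

B: What happens at C3?

A: Au1-C3 is 2.33 Å in the reactant form, 2.10 Å at the transition state and 2.07 Å in the product form. C3-C5 is 1.23 Å in the reactant form, 1.27 Å at the transition state and 1.34 Å in the product form. The angle Au1-C3-C5 runs from 72° in the reactant form to 111° at the transition state and to 130° in the product form.

B: Does the phosphine stay in place?

A: In the reactant form Au1-P2 is 2.31 Å, at the transition state 2.31 Å, in the product form 2.32 Å. The angle P2-Au1-C3 is 175° both at the saddle point and in the product form.

B: And the energies?

A: OrbMol v2 approximates ωB97M-V/def2-TZVPD; a small network trained at that level on similar steps corrected its electronic energies. Zero-point energy is left out of the electronic energies. The zero is the first minimum, in gas-phase electronic energy. The second minimum sits 3.4 kcal/mol above the first. This step has a 21.5 kcal/mol barrier. The barrier rests on a single initial conformer.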